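The ring in which the bonds change has six atoms, and the reaction that builds it is drawn as `C[B:8](C)[O:4][C:2](C(F)F)=[CH2:3].[CH2:5]=[O:9]>>C[B:8](C)[O:9][CH2:5][CH2:3][C:2](C(F)F)=[O:4]`.

As drawn, from left to right, this step is an aldol addition of a boron enolate to an aldehyde over a ring of six in which boron passes from the enolate's oxygen to the aldehyde's.

Which atoms make up the ring? B8, O4, C2 and C3 come from the enolate `C=C(OB(C)C)C(F)F`, and C5 and O9 come from formaldehyde, `C=O`. At the transition state the six atoms lie as a chair.

What stands on each side? On the left, the enolate has its carbon-carbon double bond between C2 and the methylene end C3, and O4 links C2 to B8. Formaldehyde has its double bond between C5 and O9. On the right stands one molecule, `C[B:8](C)[O:9][CH2:5][CH2:3][C:2](=[O:4])C(F)F`, a ketone at C2 whose chain runs on through C3 and C5 to O9, where B8 is bound.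

Which bonds are new and which are gone? C3-C5 forms and B8-O9 forms, while O4-B8 breaks. C2-O4 rises to a double bond, C3-C2 drops to a single bond, and O9-C5 drops to a single bond.

What sits at the reacting atoms? C2 bears a difluoromethyl group, with both fluorines one atom outside the ring, and B8 bears two methyl groups. B8 has three bonds on each side, and no atom carries a formal charge. The methylene carbons C3 and C5 bear no further group, and the product has no stereocentre.

The class is one in which two molecules become one; everything here is at B3LYP-D3(BJ)/def2-SVP in the gas phase, the geometries and harmonic frequencies too; a reaction energy here is the product side's energy less the reactant side's, taken between the separate, relaxed molecules of the two sides. This step's reaction energy is -32.7 kcal/mol in electronic energy and -28.3 kcal/mol with zero-point energy: a correction of +4.4 kcal/mol. The correction is a change in zero-point energy, the energy that every vibration keeps even at absolute zero: where two molecules join, part of their translation and rotation turns into new vibrations, which add to the product side's zero-point energy. Over all 22,029 computed steps in which two molecules become one, whatever their class, none larger than 28 non-hydrogen atoms, the corrections have their median at +4.5 kcal/mol; +3.4 kcal/mol to +5.6 kcal/mol holds four in five; so a step of no known class is estimated by its electronic reaction energy plus 4.5 kcal/mol, with 1.1 kcal/mol as the margin. That count is mostly of cycloadditions, though, and a whole class of any kind can lie outside its margin. +4.2 kcal/mol is the median correction of 54 counted steps of this one class; four in five of them lie from +3.5 kcal/mol to +4.8 kcal/mol; the step told here stands inside that range. On a further step of the class the estimate of the reaction energy with zero-point energy is its electronic reaction energy plus 4.2 kcal/mol, give or take 0.7 kcal/mol, as far as that range reaches from the median; the two margins come from how far the corrections scatter; the error of the level itself is in neither. For this step the count of molecules alone leads to -28.2 kcal/mol, the calculation to -28.3 kcal/mol: a gap of 0.1 kcal/mol, inside the count's margin of 1.1 kcal/mol. By the class's median, -32.7 kcal/mol plus 4.2 kcal/mol, the estimate for this step is -28.5 kcal/mol: a gap of 0.2 kcal/mol to the computed -28.3 kcal/mol, inside the class's margin of 0.7 kcal/mol; of the two the rule by the count of molecules lands nearer.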